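Two new bonds have to be made between `C[CH:5]=[N+:3]=[N-:2]` and `CC(=O)OC[C:4]1=[CH:8]CCC1`, one from C5 and one from N2, and they land on the two alkene carbons, C4 and C8. No bond breaks as drawn. C4-C8 drops to a single bond, and C5-N3 drops to a single bond. Reading the labels off the drawing, C5 is the diazo carbon of diazoethane and carries the methyl group and one hydrogen, N2 is the end nitrogen, and N3 stands between them. In the ring alkene, C4 carries the acetoxymethyl group and has no hydrogen, while C8 carries one hydrogen. A new ring of five atoms closes, made of C5, N3, N2, C4 and C8, fused onto the five-membered carbon ring already there.

The fork lies in how the ends pair up. C5-C8 and N2-C4 form in one pairing, drawn as `C[CH:5]=[N+:3]=[N-:2].CC(=O)OC[C:4]1=[CH:8]CCC1>>CC(=O)OC[C@:4]12CCC[C@H:8]1[C@@H:5](C)[N:3]=[N:2]2`. C5-C4 and N2-C8 form in the other, drawn as `C[CH:5]=[N+:3]=[N-:2].CC(=O)OC[C:4]1=[CH:8]CCC1>>CC(=O)OC[C@:4]12CCC[C@H:8]1[N:2]=[N:3][C@H:5]2C`. Each pairing splits again by handedness. Path 4 ends in `CC(=O)OC[C@:4]12CCC[C@H:8]1[C@@H:5](C)[N:3]=[N:2]2` and path 3 in `CC(=O)OC[C@@:4]12CCC[C@@H:8]1[C@@H:5](C)[N:3]=[N:2]2`, both with C5-C8 and N2-C4. Path 1 ends in `CC(=O)OC[C@:4]12CCC[C@H:8]1[N:2]=[N:3][C@H:5]2C` and path 2 in `CC(=O)OC[C@@:4]12CCC[C@@H:8]1[N:2]=[N:3][C@H:5]2C`, both with C5-C4 and N2-C8. Within a pairing the new bonds are identical, and the two drawings differ in the handedness at C4 and C8, with C5 written alike.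

Anyone planning to make this bicycle has a few plain questions. How far have the new bonds come at each transition state? Which pairing and which handedness have the lowest barrier? Does the reaction energy go along with that barrier?

To judge how far each new bond has come, a yardstick is needed: by bond order is meant the Wiberg bond order in the IAO basis, at B3LYP-D3(BJ)/def2-SVP. In all four paths the reacting atoms form a ring of five atoms at the transition state. Start with the pairing of C5-C8 and N2-C4, where the methyl-bearing carbon meets the ring carbon with the hydrogen. Path 4 shows lengths of 2.28 Å for C5-C8 and 2.33 Å for N2-C4 at the transition state of path 4, and on average the two forming bonds stand at 30% of their change in bond order. Path 3, the other handedness, has lengths of 2.24 Å for C5-C8 and 2.37 Å for N2-C4 at the transition state of path 3, and on average the two forming bonds stand at 30% of their change in bond order. In the other pairing the methyl-bearing carbon meets C4, the carbon with the side arm, and N2 meets C8. Path 1 has lengths of 2.31 Å for C5-C4 and 2.24 Å for N2-C8 at the transition state of path 1, and on average the two forming bonds stand at 32% of their change in bond order. Path 2 comes to lengths of 2.31 Å for C5-C4 and 2.23 Å for N2-C8 at the transition state of path 2, and on average the two forming bonds stand at 32% of their change in bond order. Where on the way to the product do these four structures lie? In the calculation, the transition state is early in all four paths.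

With the four structures in hand, the heights come next. What follows is electronic energy at ωB97M-V/def2-TZVP on geometries from B3LYP-D3(BJ)/def2-SVP in the gas phase, with each barrier counted from the separated molecules, wherever nothing else is named. Side by side the calculation has them in rising order of the barrier in electronic energy above the separated molecules at ωB97M-V/def2-TZVP//B3LYP-D3(BJ)/def2-SVP in the gas phase: path 3, 11.8 kcal/mol, and path 4, 12.5 kcal/mol, about the same; path 1, 13.7 kcal/mol; path 2, 14.8 kcal/mol. Path 3 and path 4 share their new bonds and differ in handedness, and for this pair the barrier in electronic energy above the separated molecules at ωB97M-V/def2-TZVP//B3LYP-D3(BJ)/def2-SVP in the gas phase of path 4 and that of path 3 lie 0.7 kcal/mol apart, which counts as about the same. Path 3 and path 4 lie too close to name a winner. Across the two pairings, the barrier in electronic energy above the separated molecules at ωB97M-V/def2-TZVP//B3LYP-D3(BJ)/def2-SVP in the gas phase of path 3 lies 1.9 kcal/mol below that of path 1. For the remaining path, the barrier in electronic energy above the separated molecules at ωB97M-V/def2-TZVP//B3LYP-D3(BJ)/def2-SVP in the gas phase of path 3 lies 3.0 kcal/mol below that of path 2.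

What sets the four transition states apart? One thing to ask is whether the two new bonds keep pace in each structure. Set side by side, in rising order of the synchronicity at the transition state: path 3, 0.85, and path 4, 0.88, about the same; path 1, 0.97, and path 2, 0.98, about the same. For the pairing with C5-C4, the two bonds can be named: C5-C4 and N2-C8 are about equally far along at the transition state of path 1, and at the transition state of path 2, C5-C4 and N2-C8 are about equally far along.

That leaves the product side. In rising order of the reaction energy in electronic energy between the separate, relaxed molecules of the two sides at ωB97M-V/def2-TZVP//B3LYP-D3(BJ)/def2-SVP in the gas phase: path 3, -45.9 kcal/mol; path 4, -43.7 kcal/mol; path 1, -42.6 kcal/mol, and path 2, -42.1 kcal/mol, about the same. Does the reaction energy go along with the barrier here? Among the four paths, in every pair that differs in both, the lower barrier in electronic energy above the separated molecules at ωB97M-V/def2-TZVP//B3LYP-D3(BJ)/def2-SVP in the gas phase goes with the lower reaction energy between the separate, relaxed molecules of the two sides; in one further pair the barrier differs though the reaction energy does not.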